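The groups come first, in the step `COC(=O)[C@H]1C[C@:8]2(C)[N:5]=[N:9][C@H:6]1[N:4]=[N:3]2>>COC(=O)[C@H]1C[C:8](C)=[N:5][N:9]=[CH:6]1.[N:4]#[N:3]`. C8 carries a methyl group and C6 carries a hydrogen. C8 has no hydrogen: its four bonds go to the methyl carbon, a methylene carbon, N3 and N5. C6 is bonded to its hydrogen, N4, N9 and the carbon that bears the methyl ester group. That ester-bearing carbon is joined to the methylene carbon. Three bridges of two atoms each therefore run between C8 and C6: N3 and N4, N5 and N9, and the two carbons just named.

As drawn, from left to right, this step is a retro-Diels-Alder loss of dinitrogen from the bicyclic adduct of an azine and an alkene.

Which bonds must change? C8-N3 and N4-C6 break. The bridge of N3 and N4 leaves as `[N:4]#[N:3]`, and N3-N4 becomes its triple bond. In the part that stays, C8-N5 rises to a double bond, C6-N9 rises to a double bond, and N9-N5 drops to a single bond. Neither the ester-bearing carbon nor the methylene carbon appears among the bonds that change. The ring that remains in `COC(=O)[C@@H]1C=NN=C(C)C1` has six atoms. The charges are IAO charges and the bond orders are of Wiberg's kind, in the IAO basis.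

What might one expect from these structures alone? The forecaster argued that a very strong pull toward a relaxed ring and dinitrogen would place the transition state early. The two breaking bonds should then be stretched only moderately at the top, and the leaving nitrogens should still be some way from dinitrogen. The two bridgeheads should also differ. The forecaster reasoned that the bond from the fully substituted C8 to N3 would be the weaker of the two. The methyl group should stabilise the new double bond at C8, while C6 should get little help from its neighbour with the ester group. C8-N3 should therefore stretch ahead of N4-C6. Even so, the forecaster pictured one continuous event through a single transition state, with no intermediate. The forecaster thought that the leaving nitrogen bridge would be primed for its triple bond and that the loss of dinitrogen would be easy.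

What does the path itself look like? Unless something else is named, an energy here is an electronic energy at B3LYP-D3(BJ)/def2-SVP in the gas phase, and a barrier is counted from the minimum at the reactant end of the path. The things to look at in the molecule are the lengths and the bond orders of C8-N3 and N4-C6. On the climb, 26% into the stretch of the path in which the bonds change, the electronic energy at B3LYP-D3(BJ)/def2-SVP in the gas phase stands at 9.0 kcal/mol above the minimum at the reactant end of the path; C8-N3 is 1.78 Å long (bond order 0.61), N4-C6 is 1.76 Å long (0.64).

Where does the transition state lie? The transition state lies at 30% of the stretch of the path in which the bonds change. The blind forecast that the transition state would be early does not hold: judged by how far the bond changes have come, the transition state is central.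

How high is that point? The top of the climb comes with a barrier of 9.3 kcal/mol in electronic energy above the minimum at the reactant end of the path at B3LYP-D3(BJ)/def2-SVP in the gas phase. Beside it stands a barrier of 12.3 kcal/mol in electronic energy above the minimum at the reactant end of the path at ωB97M-V/def2-TZVP//B3LYP-D3(BJ)/def2-SVP in the gas phase. The blind forecast of 24.0 kcal/mol for the barrier in electronic energy above the minimum at the reactant end of the path at B3LYP-D3(BJ)/def2-SVP in the gas phase came out 14.7 kcal/mol too high.

Do the two breaking bonds change one after the other, or side by side? Each of them has its own midpoint on the path, and these two places can be set next to each other. C8-N3 reaches half of its change at 35% of the stretch of the path in which the bonds change, and N4-C6 reaches half of its change at 36% of that stretch. At the saddle point, C8-N3 and N4-C6 are about equally far along at the transition state. The blind forecast that C8-N3 would change before N4-C6 along the path does not hold: along the path C8-N3 and N4-C6 change together.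

How many stages does the path have? The forecast that the path would run in one stage holds: along the path the bonds change in one stage.

What do the same two bonds look like beyond the transition state? Past the top, 77% into the stretch of the path in which the bonds change, the electronic energy at B3LYP-D3(BJ)/def2-SVP in the gas phase stands at 12.4 kcal/mol below the minimum at the reactant end of the path; C8-N3 is 2.27 Å long (bond order 0.10), N4-C6 is 2.28 Å long (0.11). At 77% of that stretch the path is not yet at its end: the energy there lies 24.5 kcal/mol above the minimum at the product end of the path. The calculation gives a -36.9 kcal/mol reaction energy in electronic energy between the minima at the two ends of the path at B3LYP-D3(BJ)/def2-SVP in the gas phase.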